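Start with what sits around the ring in `C[Si](C)(C)C/C=[C:8]1/[CH2:6][C:5](=O)[O:1]1`. The ring has four atoms. O1 joins the carbonyl carbon C5 to C8, and C6 is a methylene linking C5 back to C8. C6 carries only hydrogens. C8 also carries the exocyclic double bond, and the outer carbon of that double bond bears the trimethylsilylmethyl group, with two carbons between C8 and the silicon.

Two ways of splitting this ring are on the table, each across a pair of opposite ring bonds. The loss of carbon dioxide runs `C[Si](C)(C)C/C=[C:8]1/[CH2:6][C:5](=O)[O:1]1>>C[Si](C)(C)CC=[C:8]=[CH2:6].O=[C:5]=[O:1]`. C6-C5 and O1-C8 break, while C6-C8 rises to a double bond and C5-O1 rises to a double bond. What remains is the allene `C=C=CC[Si](C)(C)C` next to `O=C=O`. The loss of a ketene runs `C[Si](C)(C)C/C=[C:8]1/[CH2:6][C:5](=O)[O:1]1>>C[Si](C)(C)CC=[C:8]=[O:1].O=[C:5]=[CH2:6]`. Here C6-C8 and C5-O1 break, while C6-C5 rises to a double bond and O1-C8 rises to a double bond. The fragments are `C[Si](C)(C)CC=C=O`, with the silyl chain still on it, and the plain ketene `C=C=O`. Each path breaks exactly the pair of ring bonds that the other one turns into double bonds.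

From the structures alone, the forecaster reasoned that stretching O1-C8 would place positive charge on C8. It judged that cationic character at such a vinyl-type position would be poorly tolerated. The silyl chain was thought to sit too far away to give relief. It thought that the developing allene would give the transition structure less pull than a normal alkene-forming loss of carbon dioxide. The forecaster reasoned that breaking the acyl bond C5-O1 would put negative charge on O1 and spread it onto C8 with acylium-like character at C5, but was mistaken about C8, since such an enolate spreads its charge onto the outer carbon of the exocyclic double bond instead. It thought that both halves could carry that polarity. It reasoned that the ketene path would avoid the vinyl cation-like position. The forecaster expected that the loss of a ketene would have the lower barrier, and it guessed a definite gap between the two.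

Energies are given in electronic energy at ωB97M-V/def2-TZVP//B3LYP-D3(BJ)/def2-SVP in the gas phase, unless something else is named, and a barrier is counted from the reactant at its lowest located minimum. The order of the two barriers: the blind forecast that the loss of a ketene path would have the lower barrier does not hold: the barrier in electronic energy above the reactant at its lowest located minimum at ωB97M-V/def2-TZVP//B3LYP-D3(BJ)/def2-SVP in the gas phase on the loss of a ketene path, 51.4 kcal/mol, is higher than that on the loss of carbon dioxide path, 47.5 kcal/mol. The blind forecast of 8.0 kcal/mol for the gap by which the loss of a ketene path would lie below the other, both barriers taken in electronic energy above the reactant at its lowest located minimum at ωB97M-V/def2-TZVP//B3LYP-D3(BJ)/def2-SVP in the gas phase, came out 11.9 kcal/mol too large. The loss of carbon dioxide path is favoured over the loss of a ketene path, of the paths computed, and the barrier in electronic energy above the reactant at its lowest located minimum at ωB97M-V/def2-TZVP//B3LYP-D3(BJ)/def2-SVP in the gas phase of the loss of a ketene path lies 3.9 kcal/mol above that of the loss of carbon dioxide path. For comparison, the barrier in electronic energy above the reactant at its lowest located minimum at B3LYP-D3(BJ)/def2-SVP in the gas phase on the loss of carbon dioxide path, 43.4 kcal/mol, is lower than that on the loss of a ketene path, 48.8 kcal/mol. Next the products, taken as separate molecules: the reaction energy in electronic energy between the separate, relaxed molecules of the two sides at ωB97M-V/def2-TZVP//B3LYP-D3(BJ)/def2-SVP in the gas phase on the loss of a ketene path, 30.7 kcal/mol, is higher than that on the loss of carbon dioxide path, 2.5 kcal/mol.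

Now to the saddle points. By bond order is meant the Wiberg bond order in the IAO basis, by charge the IAO charge, at B3LYP-D3(BJ)/def2-SVP. Take the carbon dioxide loss to begin with: which breaking bond has moved on, and where does the saddle point sit? O1-C8 is further along than C6-C5 at the transition state of the loss of carbon dioxide path, and the transition state of the loss of carbon dioxide path is late. The same two questions go to the ketene side. C5-O1 is further along than C6-C8 at the transition state of the loss of a ketene path, and the transition state of the loss of a ketene path is central.

How far have the breaking bonds come on average, and how evenly? The mean share of their change in bond order that the two breaking bonds have made at the transition state of the loss of a ketene path, 53%, is smaller than that at the transition state of the loss of carbon dioxide path, 60%, and the synchronicity at the transition state of the loss of a ketene path, 0.42, is smaller than that at the transition state of the loss of carbon dioxide path, 0.65.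

Then the ring atoms one by one, beginning with the carbonyl carbon and the methylene: the charge on C5 at the transition state of the loss of a ketene path, 0.52 e, is more negative than that at the transition state of the loss of carbon dioxide path, 0.59 e, and the charge on C6 at the transition state of the loss of a ketene path, -0.32 e, is more positive than that at the transition state of the loss of carbon dioxide path, -0.39 e. The ring oxygen comes next: the charge on O1 at the transition state of the loss of a ketene path, -0.57 e, is more negative than that at the transition state of the loss of carbon dioxide path, -0.53 e. That leaves the ring carbon with the exocyclic double bond: the charge on C8 at the transition state of the loss of carbon dioxide path, 0.20 e, is more negative than that at the transition state of the loss of a ketene path, 0.26 e. By these charges, the forecaster's expectation that C8 would be more positive on the carbon dioxide path than on the ketene path does not hold.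

Does the charge on C8 at the transition state go along with the barrier in this pair?

In this pair the lower barrier in electronic energy above the reactant at its lowest located minimum at ωB97M-V/def2-TZVP//B3LYP-D3(BJ)/def2-SVP in the gas phase goes with the less positive charge on C8 at the transition state.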